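`C[C:5](C)=[C:2]=O.C[C:4]#[C:9]C`

The question is which bonds change between which atoms when this ketene and this alkyne combine, what the calculation gives for the barrier of the step, and what that says for a next step of its class. Methyl groups sit on every reacting carbon except one: C5 of the ketene carries two, C4 and C9 of the alkyne carry one each, and C2 carries none. The reaction as drawn is `C[C:5](C)=[C:2]=O.C[C:4]#[C:9]C>>C[C:5]1(C)[C:2](=O)[C:4](C)=[C:9]1C`. The step drawn here, read from left to right, is a [2+2] cycloaddition of a ketene with an alkyne to a cyclobutenone.

In the ketene, C2 stands between C5 and the oxygen and has a double bond to each of them. C5 bears no hydrogen: its two remaining valences go to the methyl groups. In the alkyne, C4 and C9 are joined by a triple bond. The molecule is symmetric, so the two ways of pairing its carbons with those of the ketene give one product. Neither molecule has a ring or a formal charge.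

Two bonds form: C5-C9 joins the dimethyl-substituted end of the ketene to one alkyne carbon, and C2-C4 joins the central ketene carbon to the other. C5-C2 drops to a single bond. C4-C9, drawn triple in the alkyne, is drawn double in the product. The product has a new ring of four carbon atoms: C2 now bears the ring's carbonyl oxygen, C5 its two methyl groups, and C4 and C9 one methyl group each on the ring's double bond.

Electronic energies in the gas phase, barriers from the separated molecules; both levels on geometries from B3LYP-D3(BJ)/def2-SVP. At B3LYP-D3(BJ)/def2-SVP this step's barrier is 18.5 kcal/mol, at B3LYP-D3(BJ)/def2-TZVP 21.2 kcal/mol: a move by +2.7 kcal/mol. The class's own record, 65 steps computed alike: a median move of +2.9 kcal/mol, eight of ten from +2.1 kcal/mol to +3.7 kcal/mol: this step lies inside that span. A next step of this class computed alike: its barrier at B3LYP-D3(BJ)/def2-SVP plus the class's median, give or take 0.8 kcal/mol, is what to expect at B3LYP-D3(BJ)/def2-TZVP: it held in eight of ten or more of these steps. This step's own sum, 21.4 kcal/mol, misses its barrier at B3LYP-D3(BJ)/def2-TZVP by 0.2 kcal/mol: within the allowance; without the median added the miss is 2.7 kcal/mol; this step is itself among the 65 steps counted.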